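In the nitrone `C1CC[CH:4]=[N+:5]([O-:2])C1`, C4 carries one hydrogen and a methylene group of the six-membered ring, N5 carries a second ring methylene group, and O2 sits on N5, with a negative formal charge on O2 and a positive one on N5. In the imine `C[N:1]=[CH2:9]`, N1 carries a methyl group and C9 is a methylene end. The product is `C[N:1]1[O:2][N:5]2CCCC[C@@H:4]2[CH2:9]1`. The step drawn here, read from left to right, is a 1,3-dipolar cycloaddition of a nitrone to an imine. This way round is one of two ways in which these two partners could add; calculation alone does not settle which way such partners take in an experiment. C4-C9 forms between the carbon of the nitrone and the methylene end of the imine, and O2-N1 forms between the oxygen of the nitrone and the nitrogen of the imine. C4-N5 drops to a single bond, and C9-N1 drops to a single bond. The product carries no formal charges, and O2 stands between N1 and N5. N1, O2, N5, C4 and C9 make up a five-membered ring, and C4-N5 is the bond that this ring shares with the six-membered ring. C4 is drawn as a stereocentre with one configuration. The transition state in the calculation is exo. Every barrier here is an electronic energy at B3LYP-D3(BJ)/def2-SVP; the geometries are those optimised in the gas phase, and a solvent model enters by single-point energies on them; barriers are heights above the separated molecules. This step's barrier is 11.7 kcal/mol in the gas phase and 13.1 kcal/mol in a conductor-like polarizable continuum model of toluene; the shift with the change of medium is +1.4 kcal/mol. Among the steps counted for the class, 63 in all, the median shift of the barrier is +1.9 kcal/mol; eight of ten lie between +1.2 kcal/mol and +2.5 kcal/mol; this step is not one of the counted; it lies within that span; most steps with a note of their own were left out of such counts, and so was this one. Should a further step of the class come up, the barrier in the gas phase plus 1.9 kcal/mol serves as the estimate of the one in the conductor-like model of toluene; that estimate has a margin of 0.7 kcal/mol, the span's greatest distance from the median; the margin is on the shift alone, not on how true the continuum model is. Carried out on this step, the rule gives 11.7 kcal/mol plus 1.9 kcal/mol, that is 13.6 kcal/mol, beside 13.1 kcal/mol computed in the conductor-like model of toluene, and that leaves 0.5 kcal/mol, inside the margin; had nothing been added, 1.4 kcal/mol would lie between the two.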